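Student: If I quote a barrier for this ring expansion, how much does the number depend on the level at which I quote it?

Let us begin with the molecule, `C/[C:8](=[N:3]/[C-:9]=[NH2+])[C:5]1(O)C[NH:4]1`. C5 belongs to a three-membered ring, where it is bonded to N4 and to a methylene group, and it also carries a hydroxyl group. Outside that ring C5 is bonded to C8, which bears a methyl group and is doubly bonded to N3. N3 leads on to C9, drawn with a negative formal charge next to a positively charged terminal nitrogen.

Now the product, `C[C:8]1=[C:5](O)C[NH:4][C:9](N)=[N:3]1`. It is a six-membered ring. To get there, N4-C9 forms and N4-C5 breaks, so N4 leaves C5 and becomes attached to C9. In the drawn structures C5-C8 and N3-C9 rise to double bonds, and C8-N3 and the bond from C9 to the terminal nitrogen drop to single bonds. At the saddle point the reacting atoms N4, C5, C8, N3 and C9 make up a ring of five atoms.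

The saddle point and the minima on both sides of it were optimised at B3LYP-D3(BJ)/def2-SVP; every other level enters as a single point on those geometries. Before any energy, a word on convention: what follows is electronic energy at B3LYP-D3(BJ)/def2-SVP in the gas phase wherever nothing else is named, with each barrier counted from the minimum at the reactant end of the path.

How high is the climb at the geometry's own level, and where does the path end? The calculation gives an 18.2 kcal/mol barrier in electronic energy above the minimum at the reactant end of the path at B3LYP-D3(BJ)/def2-SVP in the gas phase. For the far end it gives a reaction energy in electronic energy between the minima at the two ends of the path at B3LYP-D3(BJ)/def2-SVP in the gas phase that comes to -61.6 kcal/mol.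

What happens when the dispersion term is left out? The calculation then gives a 19.5 kcal/mol barrier in electronic energy above the minimum at the reactant end of the path at B3LYP/def2-SVP//B3LYP-D3(BJ)/def2-SVP in the gas phase, beside a reaction energy in electronic energy between the minima at the two ends of the path at B3LYP/def2-SVP//B3LYP-D3(BJ)/def2-SVP in the gas phase that comes to -60.4 kcal/mol. Put as a shift, at B3LYP-D3(BJ)/def2-SVP, in electronic energy, the D3(BJ) dispersion term lowers the barrier, counted from the minimum at the reactant end of the path, by 1.3 kcal/mol.

And with another functional and another basis set? Here the calculation gives a 19.4 kcal/mol barrier in electronic energy above the minimum at the reactant end of the path at M06-2X/def2-TZVP//B3LYP-D3(BJ)/def2-SVP in the gas phase. It also gives a reaction energy in electronic energy between the minima at the two ends of the path at M06-2X/def2-TZVP//B3LYP-D3(BJ)/def2-SVP in the gas phase that comes to -60.7 kcal/mol. Against the geometry's own level, in electronic energy in the gas phase, the change from B3LYP-D3(BJ)/def2-SVP to M06-2X/def2-TZVP//B3LYP-D3(BJ)/def2-SVP raises the barrier, counted from the minimum at the reactant end of the path, by 1.2 kcal/mol.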